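Notes for later. Start at the reactant end of the path, where every bond still stands as drawn. The six-membered ring is `F[C:10]1=[CH:6][CH2:7][CH2:4][CH:5]=[CH:9]1`, with fluorine on C10, and its partner is `[CH:11]#[CH:12]`, two carbons, C11 and C12, joined by a triple bond. The full reaction as drawn: `F[C:10]1=[CH:6][CH2:7][CH2:4][CH:5]=[CH:9]1.[CH:11]#[CH:12]>>F[c:10]1[cH:6][cH:7][cH:4][cH:5][cH:9]1.[CH2:11]=[CH2:12]`. As drawn, from left to right, this step is a transfer of two hydrogens from a cyclohexadiene to an alkyne, drawn as one step.

Read the ring round from C10: C10 is double-bonded to C6, C6 is joined to C7, C7 to C4, C4 to C5, C5 is double-bonded to C9, and C9 closes back onto C10. C7 and C4 are neighbours, each carries two hydrogens, and one of each pair is named here after its carbon: H7 on C7, H4 on C4. Two bonds form, H7-C11 and H4-C12. Two break, H7-C7 and C4-H4. H7 goes from C7 to C11, and H4 goes from C4 to C12. On the right C11-C12 is a double bond and the ring carries neither H7 nor H4. What stays open is the path itself: height, place and order of events.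

Conventions for these notes: the setting, unless another is named: electronic energy, B3LYP-D3(BJ)/def2-SVP, the gas phase, with a barrier measured from the complex of the two partners. Also, by bond order is meant the Wiberg bond order in the IAO basis.

Watching H7 with C7 and C11, and H4 with C4 and C12, once 23% of the stretch of the path in which the bonds change lies behind, the electronic energy at B3LYP-D3(BJ)/def2-SVP in the gas phase has come to 18.4 kcal/mol above the complex of the two partners; H7-C11 measures 1.77 Å (bond order 0.09), H4-C12 measures 1.77 Å (0.09), H7-C7 measures 1.11 Å (0.84), C4-H4 measures 1.11 Å (0.83). The path runs in one stage.

On the way from C7 and C4 to C11 and C12, where does the transition state lie? The transition state comes at 49% of the stretch of the path in which the bonds change. How high is the saddle point that H7 and H4 pass? H7 and H4 face a barrier that comes to 26.1 kcal/mol in electronic energy above the complex of the two partners at B3LYP-D3(BJ)/def2-SVP in the gas phase. Beside it, for the same H7 and H4, stands a barrier that comes to 36.1 kcal/mol in electronic energy above the complex of the two partners at ωB97M-V/def2-TZVP//B3LYP-D3(BJ)/def2-SVP in the gas phase.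

And how far have H7-C11, H4-C12, H7-C7 and C4-H4 come at that point? At the transition state, H7-C11, H4-C12, H7-C7 and C4-H4 are about equally far along. At the transition state the four forming and breaking bonds stand, on average, at 34% of their change in bond order; under 40% counts as early and over 60% as late, so it is early; the per cent of the stretch measures something else, the place on the way.

Do H7-C11 and H4-C12 change together or one after the other, and H7-C7 and C4-H4? Along the path H4-C12 and H7-C11 change together, and along the path H7-C7 and C4-H4 change together.

Back at H7 and H4, once 74% of the stretch of the path in which the bonds change lies behind, the electronic energy at B3LYP-D3(BJ)/def2-SVP in the gas phase has come to 7.3 kcal/mol below the complex of the two partners; H7-C11 measures 1.13 Å (bond order 0.81), H4-C12 measures 1.13 Å (0.81), H7-C7 measures 1.64 Å (0.14), C4-H4 measures 1.64 Å (0.13). From the point at 74% of that stretch the energy has 48.1 kcal/mol yet to fall to the minimum at the product end of the path. The step as a whole has a reaction energy that comes to -55.4 kcal/mol in electronic energy between the minima at the two ends of the path at B3LYP-D3(BJ)/def2-SVP in the gas phase.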